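`c1coc([C:9]([O:1][CH2:5][CH:6]=[CH2:4])=[CH2:7])n1`

Student: How high is the barrier of this rearrangement, and how far does the number depend on the level at which it is evaluated?

Tutor: Start with the bonds that have to be made and broken. C7-C4 forms, and O1-C5 breaks. You can read both off the labelled reaction, `c1coc([C:9]([O:1][CH2:5][CH:6]=[CH2:4])=[CH2:7])n1>>c1coc([C:9](=[O:1])[CH2:7][CH2:4][CH:6]=[CH2:5])n1`. In the reactant `[CH2:4]=[CH:6][CH2:5][O:1][C:9](=[CH2:7])c1ncco1`, O1 links C9 to the methylene carbon C5. C9 also carries the oxazole ring and a double bond to the terminal carbon C7. On the allyl side, C5 is joined to C6, and C6 is doubly bonded to the terminal carbon C4.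

Now follow the remaining bonds. C9-O1 rises to a double bond, giving the ketone of `[CH2:5]=[CH:6][CH2:4][CH2:7][C:9](=[O:1])c1ncco1`. C7-C9 drops to a single bond. C5-C6 rises to a double bond, while C6-C4 drops to a single bond. The oxazole ring keeps its bonds as drawn on both sides.

At the saddle point the reacting atoms O1, C5, C6, C4, C7 and C9 form a ring of six atoms, and the calculation finds it in a boat shape. The saddle point and the minima on both sides were optimised at B3LYP-D3(BJ)/def2-SVP; every other level is a single point on those geometries.

How high is the climb at the geometry's own level? One convention before any energy: energies are given in electronic energy at B3LYP-D3(BJ)/def2-SVP in the gas phase, unless something else is named, and a barrier is counted from the reactant at its lowest located minimum. The optimised structures yield a barrier of 28.7 kcal/mol in electronic energy above the reactant at its lowest located minimum at B3LYP-D3(BJ)/def2-SVP in the gas phase. For the whole step the same calculation has a reaction energy in electronic energy between the separate, relaxed molecules of the two sides at B3LYP-D3(BJ)/def2-SVP in the gas phase that comes to -18.8 kcal/mol.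

What do the other levels say of this saddle point? Take them by name, one after another. The single point nearest in name gives a barrier of 29.7 kcal/mol in electronic energy above the reactant at its lowest located minimum at B3LYP/6-31G(d)//B3LYP-D3(BJ)/def2-SVP in the gas phase. As for the shift, going from B3LYP-D3(BJ)/def2-SVP to B3LYP/6-31G(d)//B3LYP-D3(BJ)/def2-SVP, in electronic energy in the gas phase, moves the barrier, counted from the reactant at its lowest located minimum, by 0.9 kcal/mol, which counts as about the same. Next comes a barrier of 35.0 kcal/mol in electronic energy above the reactant at its lowest located minimum at M06-2X/6-31G(d)//B3LYP-D3(BJ)/def2-SVP in the gas phase. Against the geometry's own level, going from B3LYP-D3(BJ)/def2-SVP to M06-2X/6-31G(d)//B3LYP-D3(BJ)/def2-SVP, in electronic energy in the gas phase, raises the barrier, counted from the reactant at its lowest located minimum, by 6.3 kcal/mol. Then we have a barrier of 30.2 kcal/mol in electronic energy above the reactant at its lowest located minimum at PBE0-D3(BJ)/def2-TZVP//B3LYP-D3(BJ)/def2-SVP in the gas phase. Here, going from B3LYP-D3(BJ)/def2-SVP to PBE0-D3(BJ)/def2-TZVP//B3LYP-D3(BJ)/def2-SVP, in electronic energy in the gas phase, raises the barrier, counted from the reactant at its lowest located minimum, by 1.5 kcal/mol. The remaining single point has a barrier of 35.5 kcal/mol in electronic energy above the reactant at its lowest located minimum at ωB97X-D/def2-SVP//B3LYP-D3(BJ)/def2-SVP in the gas phase. For this level, going from B3LYP-D3(BJ)/def2-SVP to ωB97X-D/def2-SVP//B3LYP-D3(BJ)/def2-SVP, in electronic energy in the gas phase, raises the barrier, counted from the reactant at its lowest located minimum, by 6.8 kcal/mol.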